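`FC(F)(F)c1ccc([N:6]=[N+:1]=[N-:5])cc1.C=CC[CH:2]=[CH2:8]`

Notes to self on one azide and four partners. The one position that varies is the group on C2 of the alkene, and the groups tried there are allyl, cyanomethyl, methoxycarbonyloxy and methylseleno. The azide stays the same throughout, `[N-]=[N+]=Nc1ccc(C(F)(F)F)cc1`, and the partners are `C=CCC=C`, `C=CCC#N`, `C=COC(=O)OC` and `C=C[Se]C`.

Start with what all four share, using the allyl reaction as the drawing to read from: `FC(F)(F)c1ccc([N:6]=[N+:1]=[N-:5])cc1.C=CC[CH:2]=[CH2:8]>>C=CC[C@H:2]1[N:5]=[N:1][N:6](c2ccc(C(F)(F)F)cc2)[CH2:8]1`. N6 is the azide nitrogen that carries the aryl ring, N1 is the central nitrogen and N5 is the terminal one. C8 is the plain methylene end of the double bond, and C2 is the carbon with the group on it. Two bonds form, N6-C8 and N5-C2. The reacting atoms N6, N1, N5, C2 and C8 make a ring of five atoms at the transition state. In the same step, C8-C2 drops to a single bond and N6-N1 drops to a single bond. The aryl ring with its trifluoromethyl group stays on N6 in every product.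

Now what differs. The change sits directly on C2, a reacting carbon, and C8 carries hydrogens alone in all four partners. Sorting by the atom bound to C2 gives three sets. The allyl and cyanomethyl groups attach through a methylene carbon, and in both a multiple bond stands one carbon away from C2. The methoxycarbonyloxy group attaches through an oxygen that leads on to a carbonyl carbon. The methylseleno group attaches through selenium. The allyl partner also keeps its second double bond as drawn in the product.

Open questions: how high is each barrier, and what else changes from member to member along with it? Unless something else is named, an energy here is an electronic energy at ωB97M-V/def2-TZVP on geometries from B3LYP-D3(BJ)/def2-SVP in the gas phase, and a barrier is counted from the separated molecules. In the calculation, in rising order of the barrier in electronic energy above the separated molecules at ωB97M-V/def2-TZVP//B3LYP-D3(BJ)/def2-SVP in the gas phase: the cyanomethyl member, 18.1 kcal/mol, and the allyl member, 18.5 kcal/mol, about the same; the methylseleno member, 21.0 kcal/mol, and the methoxycarbonyloxy member, 21.3 kcal/mol, about the same. That set of barriers spans a range of 3.2 kcal/mol between the lowest and the highest value of the barrier in electronic energy above the separated molecules at ωB97M-V/def2-TZVP//B3LYP-D3(BJ)/def2-SVP in the gas phase in the series. I keep beside it a range of 3.3 kcal/mol between the lowest and the highest value of the barrier in electronic energy above the separated molecules at B3LYP-D3(BJ)/def2-SVP in the gas phase in the series.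

Does the reaction energy change from member to member along with the barrier? From the same calculation, in rising order of the reaction energy in electronic energy between the separate, relaxed molecules of the two sides at ωB97M-V/def2-TZVP//B3LYP-D3(BJ)/def2-SVP in the gas phase: the allyl member, -34.0 kcal/mol; the cyanomethyl member, -31.6 kcal/mol, and the methoxycarbonyloxy member, -31.1 kcal/mol, and the methylseleno member, -30.7 kcal/mol, about the same.

Next, one distance, the new bond at the methylene end. In the optimised saddle-point structures, in rising order of the length of N6-C8 at the transition state: the methoxycarbonyloxy member, 2.12 Å, and the methylseleno member, 2.12 Å, and the cyanomethyl member, 2.13 Å, about the same; the allyl member, 2.18 Å.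

How far have the two new bonds come at that point, member by member? The bond orders are of Wiberg's kind, in the IAO basis, at B3LYP-D3(BJ)/def2-SVP. For the two partners with carbon on C2, the two forming bonds have made 34% of their change in bond order on average at the transition state of the allyl member, and the two forming bonds have made 36% of their change in bond order on average at the transition state of the cyanomethyl member. Turning to oxygen and selenium on C2, the two forming bonds have made 36% of their change in bond order on average at the transition state of the methoxycarbonyloxy member, and the two forming bonds have made 35% of their change in bond order on average at the transition state of the methylseleno member.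

To see the bonds one at a time, take the selenium partner: N6-C8 has covered 35% of the way to its product bond order, and N5-C2 has covered 35% of the way to its product bond order.

How evenly do the two bonds change across the four? The carbon-bound groups come with a synchronicity of 0.93 at the transition state of the allyl member and a synchronicity of 0.97 at the transition state of the cyanomethyl member. The calculation assigns the other two a synchronicity of 0.98 at the transition state of the methoxycarbonyloxy member and a synchronicity of 1.00 at the transition state of the methylseleno member.

Last entry, the place of the saddle point on the path: the transition state is early in all four members.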